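`O=C1CC[N+:6](=[CH2:9])[N-:8]1.FC(F)(F)c1ccc([C:3]#[CH:1])cc1>>O=C1CC[N:6]2[CH2:9][C:3](c3ccc(C(F)(F)F)cc3)=[CH:1][N:8]12`

`O=C1CC[N+:6](=[CH2:9])[N-:8]1.COB(OC)[C:3]#[CH:1]>>COB(OC)[C:3]1=[CH:1][N:8]2C(=O)CC[N:6]2[CH2:9]1`

The two reactions drawn here belong to one class: read from left to right, each is a 1,3-dipolar cycloaddition of an azomethine imine to an alkyne.

One group separates the two reactions: the substituent on C3 of the alkyne, which is an aryl ring in the 4-(trifluoromethyl)phenyl member and a boron group in the dimethoxyboryl member. The other partner is the same molecule in both, a five-membered ring of three carbons and two adjacent nitrogens. One of the ring carbons is a carbonyl carbon bonded to N8, and N8 carries the negative charge. N6, its neighbour in the ring, carries the positive charge and has a double bond out of the ring to the methylene carbon C9.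

Each alkyne is terminal, with a hydrogen on C1. In the 4-(trifluoromethyl)phenyl member, C3 is attached to a benzene ring whose trifluoromethyl group stands para to the alkyne. In the dimethoxyboryl member, C3 is attached directly to a boron that carries two methoxy groups.

Two bonds form in each reaction: C9-C3 and N8-C1. C9-N6 drops to a single bond, and the triple bond C3-C1 drops to a double bond. The changed group therefore sits directly on an atom that gains a bond.

Each product is neutral and has two five-membered rings sharing the N6-N8 bond. The new ring consists of N6, C9, C3, C1 and N8, and it holds the double bond.

Both members' barriers are counted from the separated molecules; no structure is optimised anew for the other kind of energy: geometries and harmonic frequencies are those of B3LYP-D3(BJ)/def2-SVP; at 1.0 kcal/mol or less a gap counts as too close to call; every barrier below is computed at B3LYP-D3(BJ)/def2-SVP in the gas phase; a free energy here means 298.15 K and an ideal gas at 1 atm for every molecule; the free energy, unlike the electronic energy, counts that two separate molecules give up free motion to reach one saddle point.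

The 4-(trifluoromethyl)phenyl member's barrier stands at 6.0 kcal/mol and the dimethoxyboryl member's at 2.8 kcal/mol in electronic energy: the two lie 3.2 kcal/mol apart, and the dimethoxyboryl member has the lower barrier.

In free energy, the 4-(trifluoromethyl)phenyl member has a barrier of 19.5 kcal/mol and the dimethoxyboryl member one of 16.4 kcal/mol; between the two lies a gap of 3.1 kcal/mol, the dimethoxyboryl member being the lower.

Going from electronic energy to free energy, the barrier of the 4-(trifluoromethyl)phenyl member moves by +13.5 kcal/mol, that of the dimethoxyboryl member by +13.6 kcal/mol; with its sign, as the dimethoxyboryl member's barrier less the 4-(trifluoromethyl)phenyl member's, the gap reads -3.2 kcal/mol and then -3.1 kcal/mol: a move of 0.1 kcal/mol.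

Taking the counted pairs of the class together, 150 pairs of 171 reactions, a single barrier moves by a median of 13.8 kcal/mol, the gap of a pair by a median of 0.6 kcal/mol, signs left aside; eight of ten gaps stay within 1.0 kcal/mol; of the 104 pairs with a called gap in electronic energy the order is the same in free energy for 91, the other way round for none and too close to call for 13; this pair is among those counted.

For a further pair of this class, the gap in electronic energy stands for the gap in free energy, give or take 1.0 kcal/mol in eight cases of ten; a single barrier is another matter: its median move, 13.8 kcal/mol, is at least twice the gap's, 0.6 kcal/mol; what is counted is what the change of the kind of energy does to a pair's gap, not the error of the harmonic treatment.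

Worked on this pair: a move of 0.1 kcal/mol, within the allowance of 1.0 kcal/mol; the dimethoxyboryl member has the lower barrier in electronic energy and in free energy alike: the order holds.

How often such an estimate holds was counted on some computed cases of the class; for further cases it may hold less often.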